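The forecaster pictured an acyl transfer inside one molecule, joined to the opening of the small ring. Let us put the structures on the board. The reactant is `N[C:6](=O)[O:3][CH:4]1N[NH:8]1`, the product `N[C:6](=O)[NH:8]N[CH:4]=[O:3]`. In the reactant C4 sits in a ring of three atoms with two nitrogens, one of them N8, and it carries O3, which is bonded to C6. C6 bears a carbonyl oxygen and an amino group. Between the two drawings N8-C4 breaks, C6-O3 breaks, N8-C6 forms, and C4-O3 rises to a double bond. The reacting atoms N8, C4, O3 and C6 form a ring of four atoms at the transition state.

What did the forecaster make of the barrier? The forecaster reasoned that opening the three-membered ring would release energy and that the product would be strongly stabilised. The forecaster judged N8 a reasonable nucleophile. It reasoned that the amino group on C6 would push electron density into the carbonyl, so that this carbon should be reluctant to accept a new partner. The forecaster thought that the four-membered arrangement would align the nitrogen lone pair poorly with the carbonyl, and that this should cost energy. Weighing these against each other, it expected a barrier set by the cramped ring and the deactivated carbonyl on one side and by the energy released on the other.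

On the look of the transition state, the forecaster argued that a reaction releasing so much energy should not have a late saddle point. It also reasoned that three bonds would change at once, so that the new bond to C6 should be substantially developed before the ring bond gives. From these two thoughts it expected a central transition state, with the ring bond from N8 stretched and the new bond from N8 partly closed.

Now we turn to the geometry. At the saddle point the calculation gives lengths of 1.47 Å for N8-C4 and 1.87 Å for C6-O3 and 1.74 Å for N8-C6 at the transition state. For what follows, bond orders are Wiberg bond orders in the IAO basis and charges are IAO charges, at B3LYP-D3(BJ)/def2-SVP on the data set's geometries. The calculation gives a bond order of 0.85 for N8-C4 at the transition state, a bond order of 0.39 for C6-O3 and a bond order of 0.55 for N8-C6. The fourth edge of the ring shows a bond order of 1.18 for C4-O3. On how far each bond has come: N8-C4 has made 15% of its change in bond order, and C6-O3 has made 62% of its change in bond order. For the new bond, N8-C6 has made 50% of its change in bond order. Over all three, the three forming and breaking bonds have made 42% of their change in bond order on average. Setting the ring bond beside the other two: C6-O3 is further along than N8-C4 at the transition state, and N8-C6 is further along than N8-C4 at the transition state. The charges in the four-membered ring are, by the calculation, C4 with a charge of 0.31 e at the transition state, O3 with a charge of -0.57 e and C6 with a charge of 0.55 e. The nitrogen comes out as N8 with a charge of -0.19 e.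

How high is the saddle point? Before we write an energy on the board, the convention: the level is B3LYP-D3/TZVP in the gas phase and the energies are given in electronic energy, unless something else is named; a barrier is counted from the reactant as the data set optimised it on its own. Bond orders and charges are ours, at B3LYP-D3(BJ)/def2-SVP on the geometries of the RGD1 data set; the energies are that set's own, at B3LYP-D3/TZVP; the set assigned the saddle point to this reaction with a trained classifier, and it reports no path followed from it at a DFT level. The data set lists this step in the opposite direction: the side told here as the reactant is the one that it lists as the product, and the barrier told here is counted from the data set's own energies of the saddle point and of that side. The calculation gives a barrier of 43.4 kcal/mol in electronic energy at B3LYP-D3/TZVP in the gas phase (above the reactant as the data set optimised it on its own). Between the two sides it gives a reaction energy of -33.7 kcal/mol in electronic energy at B3LYP-D3/TZVP in the gas phase (between the molecules of the two sides, each as the data set optimised it on its own). For the way back it gives a reverse barrier in electronic energy at B3LYP-D3/TZVP in the gas phase (above the product as the data set optimised it on its own) that comes to 77.1 kcal/mol.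

We go through the items one at a time. On the barrier: the blind forecast of 33.0 kcal/mol for the barrier in electronic energy at B3LYP-D3/TZVP in the gas phase (above the reactant as the data set optimised it on its own) was 10.4 kcal/mol too low. On the position of the saddle point: the blind forecast that the transition state would be central holds: the saddle point is central. On the ring bond: the blind forecast of 1.80 Å for N8-C4 at the transition state was 0.33 Å too long. On the new bond: the forecast of 1.90 Å for N8-C6 was 0.16 Å too long.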